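`C=[CH:7][O:1][N:3](C)[NH2:6]`

On O1 of the reactant sits a vinyl group, bound through its carbon C7, and the other carbon of that group is a methylene end. The second neighbour of O1 is N3, which carries a methyl group and the amino nitrogen N6. O1 thus stands between C7 and N3, and N3 stands between O1 and N6, so C7 and N6 are separated by two atoms in the chain. A new bond from N6 to C7 closes that chain into a ring.

The reaction as drawn is `C=[CH:7][O:1][N:3](C)[NH2:6]>>C[N:3]=[O:1].C=[CH:7][NH2:6]`. On the right, N3 and O1 stay with the methyl group in `CN=O`, while C7 and N6 end up in `C=CN`, with the vinyl group now on the amino nitrogen.

Four bonds are involved. N6-C7 forms, C7-O1 breaks, N3-N6 breaks, and N3-O1 rises to a double bond. The methylene end and the methyl group take part in none of these changes. The reacting atoms C7, O1, N3 and N6 form a ring of four atoms at the transition state.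

What should such a rearrangement look like from the structures alone? The forecaster pictured the vinyl carbon C7 moving from O1 to N6 within that ring. It reasoned that the lone pair of N6 would attack C7, and that C7-O1 would loosen as electron density shifted onto O1 and on into the growing N3-O1 double bond. The forecaster thought that lone pairs would let the electrons flow through the ring in a polar manner. The forecaster judged that the four-membered ring and the vinyl carbon under attack would be what the barrier had to pay for. The forecaster expected C7-O1 to stretch and N6-C7 to form first. N3-N6 should break only behind the transition state, because its cleavage would be paid for only once the new bond to C7 had come far. The transition state should be central, and the path should run in two stages through a single saddle.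

Two conventions are needed for reading the path. Barriers are counted from the minimum at the reactant end of the path; unless something else is named they are given in electronic energy, in the gas phase, at B3LYP-D3(BJ)/def2-SVP. Bond orders are Wiberg bond orders in the IAO basis and charges are IAO charges.

Which bonds are there to look at near the start of the stretch? The three to watch are N6-C7, C7-O1 and N3-N6. 3% into the stretch of the path in which the bonds change, the electronic energy at B3LYP-D3(BJ)/def2-SVP in the gas phase stands at 29.2 kcal/mol above the minimum at the reactant end of the path; N6-C7 is 2.06 Å long (bond order 0.13), C7-O1 is 1.43 Å long (0.96), N3-N6 is 1.38 Å long (1.07).

How high does the path go? The calculation sets the climb at a 61.7 kcal/mol barrier in electronic energy above the minimum at the reactant end of the path at B3LYP-D3(BJ)/def2-SVP in the gas phase. Beside it stands a 58.8 kcal/mol barrier in electronic energy above the minimum at the reactant end of the path at ωB97M-V/def2-TZVP//B3LYP-D3(BJ)/def2-SVP in the gas phase. The blind forecast of 36.0 kcal/mol for the barrier in electronic energy above the minimum at the reactant end of the path at B3LYP-D3(BJ)/def2-SVP in the gas phase lies 25.7 kcal/mol under the calculated value.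

Where along the path does that summit lie? The transition state comes at 35% of the stretch of the path in which the bonds change. The three bonds at that saddle deserve a look of their own. 35% into the stretch of the path in which the bonds change, the electronic energy at B3LYP-D3(BJ)/def2-SVP in the gas phase stands at 61.7 kcal/mol above the minimum at the reactant end of the path; N6-C7 is 1.63 Å long (bond order 0.71), C7-O1 is 1.73 Å long (0.54), N3-N6 is 1.45 Å long (0.96). The blind forecast that the transition state would be central does not hold: judged by how far the bond changes have come, the transition state is early.

And how does the bond between the two nitrogens stand at this saddle? At the transition state, N3-N6 is less advanced than N6-C7, and at the transition state, N3-N6 is less advanced than C7-O1.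

In what sequence do the bonds change along the path? A place on the path can be named for each of them, beginning with the bond that forms. N6-C7 reaches half of its change at 29% of the stretch of the path in which the bonds change. On the side of the bonds that break, C7-O1 reaches half of its change at 36% of that stretch, and N3-N6 reaches half of its change at 66% of that stretch. Along the path N6-C7 changes before N3-N6. As for that pair, the blind forecast that C7-O1 would change before N3-N6 along the path holds: along the path C7-O1 changes before N3-N6. For the path as a whole, the forecast that the path would run in two stages does not hold: along the path the bonds change in one stage.

What is there to see on the far side of the saddle? The same three bonds are the ones to read again. 51% into the stretch of the path in which the bonds change, the electronic energy at B3LYP-D3(BJ)/def2-SVP in the gas phase stands at 56.5 kcal/mol above the minimum at the reactant end of the path; N6-C7 is 1.51 Å long (bond order 0.90), C7-O1 is 1.95 Å long (0.28), N3-N6 is 1.53 Å long (0.84). At 51% of that stretch the path is not yet at its end: the energy there lies 59.0 kcal/mol above the minimum at the product end of the path. The step as a whole has a reaction energy in electronic energy between the minima at the two ends of the path at B3LYP-D3(BJ)/def2-SVP in the gas phase that comes to -2.5 kcal/mol.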